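`COC(=O)[C:5](C(C)=O)=[N+:7]=[N-:3].COC(=O)OC[C:6]#[CH:2]`

The forecaster thought first of the ester group and the acetyl group on the diazo carbon C5. The step as drawn is `COC(=O)[C:5](C(C)=O)=[N+:7]=[N-:3].COC(=O)OC[C:6]#[CH:2]>>COC(=O)OC[C:6]1=[CH:2][C@@:5](C(C)=O)(C(=O)OC)[N:7]=[N:3]1`. As drawn, from left to right, this step is a 1,3-dipolar cycloaddition of a diazo compound to an alkyne. Partner A is `COC(=O)[C:5](=[N+:7]=[N-:3])C(C)=O`, which bears N3, C5 and N7, and partner B is `[CH:2]#[C:6]COC(=O)OC`, which bears C2 and C6. Two bonds form, C5-C2 and N3-C6. The product holds a five-membered ring with two nitrogens in it. The carbon-carbon triple bond of partner B ends as a double bond in that ring, and the C5-N7 double bond of partner A ends as a single bond.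

The forecaster reasoned that the two groups on C5 would drain electron density from partner A. It judged partner B to be essentially unactivated. It expected a poor match between the partners. A poor match should mean a large frontier orbital gap, and that gap should push the barrier up.

The forecaster expected C5-C2 to be the more developed of the two new bonds. It reasoned that C5 would have the larger orbital coefficient and that C2 would be the more accessible end. It expected N3-C6 to stay noticeably longer at the internal carbon C6. The forecaster concluded that the ring would still be very open at the saddle point. It reasoned that an exothermic step should have an early transition state.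

On the computed path, the path has a single stage, and its saddle point has a single imaginary frequency of 462i cm-1. The optimised structure sets C5-C2 at 1.50 Å at the product end of the path against C5-C2 at 2.19 Å at the transition state. The forecast of 2.25 Å for C5-C2 is 0.06 Å longer than the calculated value and counts as a hit. The other forming bond runs from N3-C6 at 1.43 Å at the product end of the path to N3-C6 at 2.15 Å at the transition state. The forecast of 2.45 Å for N3-C6 is 0.30 Å longer than the calculated value.

Next comes the question of how far the bonds have come, and the charges are IAO charges and the bond orders are of Wiberg's kind, in the IAO basis, at B3LYP-D3(BJ)/def2-SVP. The bond order of C5-C2 at the transition state, 0.33, and that of N3-C6, 0.33, are about the same. The multiple bonds of the two partners can be read at the same place, with a C2-C6 bond order of 2.46 at the transition state and an N7-N3 bond order of 2.32. C5-C2 has covered 32% of the way to its product bond order, and N3-C6 has covered 30% of the way to its product bond order. On average the two forming bonds stand at 31% of their change in bond order, and the saddle point has a synchronicity of 0.96 at the transition state. The blind forecast that the transition state would be early holds: the saddle point is early.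

Energy is the next question: here the level is ωB97M-V/def2-TZVP//B3LYP-D3(BJ)/def2-SVP in the gas phase, energies are told in enthalpy and a barrier is measured from the complex of the two partners, save where something else is named. Each partner has to change shape to reach the saddle point, and the electronic distortion energy of partner A at B3LYP-D3(BJ)/def2-SVP in the gas phase, 25.5 kcal/mol, is larger than that of partner B, 11.8 kcal/mol. From start to finish the step comes to a reaction energy of -30.9 kcal/mol at ωB97M-V/def2-TZVP//B3LYP-D3(BJ)/def2-SVP in the gas phase, in enthalpy, between the minima at the two ends of the path. With the saddle point and the minima on both sides kept as optimised at B3LYP-D3(BJ)/def2-SVP, the barrier in enthalpy above the complex of the two partners in the gas phase comes to 24.1 kcal/mol at B3LYP-D3(BJ)/def2-SVP, 22.5 kcal/mol at PBE0-D3(BJ)/def2-SVP, 27.3 kcal/mol at ωB97X-D/def2-SVP, 29.2 kcal/mol at ωB97X-D/def2-TZVP and 26.8 kcal/mol at ωB97M-V/def2-TZVP. The blind forecast of 24.0 kcal/mol for the barrier in enthalpy above the complex of the two partners at ωB97M-V/def2-TZVP//B3LYP-D3(BJ)/def2-SVP in the gas phase lies 2.8 kcal/mol under the calculated value.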